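Let us start with what the forecaster has on the board and what it lacks. It sees the two drawn molecules, the list of bonds that change, the method and the medium. It sees no energy, no length and no bond order. To fix the names, partner A is `C=C[NH:3][CH3:5]`, which bears H3, N3, C5 and H5, and partner B is `[CH:4]#[CH:7]`, which bears C4 and C7. The whole change is `[CH:4]#[CH:7].C=C[NH:3][CH3:5]>>[CH2:7]=[CH2:4].C=C[N:3]=[CH2:5]`. Reading the drawing, we see that N3-H3 breaks and C5-H5 breaks on the amine side. On the alkyne side C7-H3 forms and C4-H5 forms. The six reacting atoms N3, C5, H5, C4, C7 and H3 close a ring of six atoms at the transition state.

Now the reasoning from the drawing alone. The forecaster reasoned that two strong sigma bonds would have to stretch at once. It reasoned that the alkyne has no polar group to organise the approach, and it expected the climb to be costly for that reason. The forecaster thought the bond from nitrogen to hydrogen the weaker of the two breaking bonds. It reasoned that the nitrogen lone pair could begin to feed into the new double bond to carbon while H3 leaves, so this bond should be clearly stretched. The forecaster judged the methyl bond to hydrogen harder to break, so H5 should still sit some way from C4. It pictured one bond broken to about the middle and the other only partly formed, and it concluded that the transition state should be central.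

We turn to the optimised saddle point, and we take the nitrogen side of the ring to begin with. The bond starts as N3-H3 measuring 1.02 Å at the reactant end of the path, and in the ring we find N3-H3 measuring 1.20 Å at the transition state. On that stretch, the forecast of 1.30 Å for N3-H3 came out 0.10 Å too long, which counts as a hit. Its hydrogen is on its way to C7, and the geometry has C7-H3 measuring 1.46 Å.

Next the carbon side. The methyl bond begins as C5-H5 measuring 1.11 Å at the reactant end of the path and appears at the saddle point as C5-H5 measuring 1.33 Å at the transition state. The new contact to the alkyne is C4-H5 measuring 1.39 Å. The forecast of 1.45 Å for C4-H5 came out 0.06 Å too long, which counts as a hit.

How far along are the four bonds? A word on the yardstick: the bond orders are of Wiberg's kind, in the IAO basis and the charges are IAO charges, at B3LYP-D3(BJ)/def2-SVP. For the hydrogen that leaves carbon, C5-H5 and C4-H5 are about equally far along at the transition state. For the one that leaves nitrogen, N3-H3 and C7-H3 are about equally far along at the transition state. We also note that on average the four forming and breaking bonds stand at 42% of their change in bond order at the transition state, and the calculation assigns a synchronicity of 0.94 at the transition state. As for where the saddle point sits between the two ends, the blind forecast that the transition state would be central holds: this is a central transition state.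

That leaves the height of the climb, and here we need a convention: unless something else is named, an energy here is an electronic energy at M06-2X/def2-TZVP on geometries from B3LYP-D3(BJ)/def2-SVP in the gas phase, and a barrier is counted from the complex of the two partners. Between the two ends of the path we have a reaction energy in electronic energy between the minima at the two ends of the path at M06-2X/def2-TZVP//B3LYP-D3(BJ)/def2-SVP in the gas phase that comes to -13.9 kcal/mol. For the climb itself the computed result is a 47.2 kcal/mol barrier in electronic energy above the complex of the two partners at M06-2X/def2-TZVP//B3LYP-D3(BJ)/def2-SVP in the gas phase. Against that number, the blind forecast of 40.0 kcal/mol for the barrier in electronic energy above the complex of the two partners at M06-2X/def2-TZVP//B3LYP-D3(BJ)/def2-SVP in the gas phase came out 7.2 kcal/mol too low.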